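`C[C:4](/[CH:1]=[C:3](/c1ccccc1)[CH:6]=[CH2:8])=[C:9]=O`

The dienylketene has a methyl group on C4, right beside the ketene carbon C9, and a phenyl group on C3, at the branch point of the chain: `C[C:4](/[CH:1]=[C:3](/c1ccccc1)[CH:6]=[CH2:8])=[C:9]=O>>C[C:4]1=[CH:1][C:3](c2ccccc2)=[CH:6][CH2:8][C:9]1=O`. As drawn, from left to right, this step is a six-electron ring closure of a dienylketene to a cyclohexa-2,4-dienone. On the left, C9 is double-bonded to the oxygen and also to C4. A single bond runs from C4 to C1, a carbon with one hydrogen, and C1 is double-bonded to C3. Besides the phenyl group, C3 bears a vinyl arm: C6, with one hydrogen, double-bonded to the methylene end C8. The new bond is C9-C8, joining the ketene carbon to the methylene end. C9-C4 drops to a single bond, C1-C3 drops to a single bond, and C6-C8 drops to a single bond, while C4-C1 rises to a double bond and C3-C6 rises to a double bond. New in the product is a ring of six carbons, with C9 as its ketone carbon and C8 as a methylene between C9 and C6. The geometries come from B3LYP-D3(BJ)/def2-SVP; the barriers, electronic energies in the gas phase, count from the minimum at the reactant end of the path. 6.2 kcal/mol at B3LYP-D3(BJ)/def2-SVP, 9.9 kcal/mol at ωB97M-V/def2-TZVP: this step's barrier moves by +3.7 kcal/mol between the two. Over 62 steps of the class, computed alike, that change has a median of +3.7 kcal/mol; its middle eight tenths run from +3.3 kcal/mol to +3.9 kcal/mol: this step lies inside that span. The barrier at ωB97M-V/def2-TZVP of a next step computed alike is estimated by its barrier at B3LYP-D3(BJ)/def2-SVP with the class's median added, give or take 0.4 kcal/mol: it held in eight of ten or more of these steps. For this step the sum of 6.2 kcal/mol and the median is 9.9 kcal/mol; the barrier at ωB97M-V/def2-TZVP is 9.9 kcal/mol, 0.0 kcal/mol away, within the allowance; without the median the distance is 3.7 kcal/mol. The 62 steps counted include this step.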